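In `C=CC[N+:2](=[CH2:3])[O-:4]` the methylene carbon C3 is double-bonded to N2, and N2 carries an allyl group and O4, which bears the negative formal charge. In `CC(=O)N(C)[CH:6]=[CH2:9]` the terminal methylene carbon C9 is double-bonded to C6, and C6 bears the nitrogen of an amide with a methyl and an acetyl group. The whole change as drawn is `C=CC[N+:2](=[CH2:3])[O-:4].CC(=O)N(C)[CH:6]=[CH2:9]>>C=CC[N:2]1[CH2:3][C@H:6](N(C)C(C)=O)[CH2:9][O:4]1`.

As drawn, from left to right, this step is a 1,3-dipolar cycloaddition of a nitrone to an alkene.

Which bonds change? C3-C6 and O4-C9 are the new bonds, C3-N2 drops to a single bond, and C6-C9 drops to a single bond. The product holds a five-membered ring of N2, C3, C6, C9 and O4.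

How high should the climb be? The forecaster reasoned that the polarity of the two molecules would match only moderately. That match should speed the addition only a little.

How much energy should the step release? The forecaster reasoned that two pi bonds become two sigma bonds, and that the nitrone loses its charge separation. It expected a clear release of energy, with some of it spent on the lost conjugation of the enamide.

Now the calculation. What follows is electronic energy at ωB97M-V/def2-TZVP on geometries from B3LYP-D3(BJ)/def2-SVP in the gas phase, with each barrier counted from the separated molecules, wherever nothing else is named. At the transition state the reacting atoms form a ring of five atoms, in an endo shape. The calculation finds a barrier of 17.9 kcal/mol above the separated molecules, in electronic energy at ωB97M-V/def2-TZVP//B3LYP-D3(BJ)/def2-SVP in the gas phase. The blind forecast of 13.0 kcal/mol for the barrier in electronic energy above the separated molecules at ωB97M-V/def2-TZVP//B3LYP-D3(BJ)/def2-SVP in the gas phase came out 4.9 kcal/mol too low.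

What becomes of that number in other kinds of energy? Zero-point energy comes in with a barrier of 19.6 kcal/mol above the separated molecules, in electronic energy with zero-point energy at ωB97M-V/def2-TZVP//B3LYP-D3(BJ)/def2-SVP in the gas phase. Enthalpy gives a barrier of 18.8 kcal/mol above the separated molecules, in enthalpy at ωB97M-V/def2-TZVP//B3LYP-D3(BJ)/def2-SVP in the gas phase. The harmonic treatment of free energy brings a barrier of 33.3 kcal/mol above the separated molecules, in free energy (harmonic, 1 atm) at ωB97M-V/def2-TZVP//B3LYP-D3(BJ)/def2-SVP in the gas phase. The treatment of low modes after Grimme places each vibration's entropy between that of a harmonic oscillator and that of a free rotor, closer to the rotor the softer the vibration, while zero-point energy and enthalpy stay harmonic. That treatment brings a barrier of 33.8 kcal/mol above the separated molecules, in free energy (low modes after Grimme, 1 atm) at ωB97M-V/def2-TZVP//B3LYP-D3(BJ)/def2-SVP in the gas phase. The change of standard state gives a barrier of 31.4 kcal/mol above the separated molecules, in free energy (harmonic, 1 M) at ωB97M-V/def2-TZVP//B3LYP-D3(BJ)/def2-SVP in the gas phase. With the low modes it gives a barrier of 31.9 kcal/mol above the separated molecules, in free energy (low modes after Grimme, 1 M) at ωB97M-V/def2-TZVP//B3LYP-D3(BJ)/def2-SVP in the gas phase.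

How far does the number move on the same geometries? The barrier in electronic energy above the separated molecules in the gas phase, always with the saddle point and the minima on both sides as optimised at B3LYP-D3(BJ)/def2-SVP, comes to 12.4 kcal/mol at B3LYP-D3(BJ)/def2-SVP, 18.0 kcal/mol at B3LYP-D3(BJ)/def2-TZVP, 11.0 kcal/mol at PBE0-D3(BJ)/def2-SVP, 19.2 kcal/mol at ωB97X-D/def2-TZVP and 17.9 kcal/mol at ωB97M-V/def2-TZVP. Seen as a move from the first of these, in electronic energy in the gas phase, the change from B3LYP-D3(BJ)/def2-SVP to B3LYP-D3(BJ)/def2-TZVP//B3LYP-D3(BJ)/def2-SVP raises the barrier, counted from the separated molecules, by 5.6 kcal/mol. Next, in electronic energy in the gas phase, the change from B3LYP-D3(BJ)/def2-SVP to PBE0-D3(BJ)/def2-SVP//B3LYP-D3(BJ)/def2-SVP lowers the barrier, counted from the separated molecules, by 1.4 kcal/mol. Then in electronic energy in the gas phase, the change from B3LYP-D3(BJ)/def2-SVP to ωB97X-D/def2-TZVP//B3LYP-D3(BJ)/def2-SVP raises the barrier, counted from the separated molecules, by 6.8 kcal/mol.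

What does a continuum around the molecules do? On that question, going from the gas phase to a conductor-like polarizable continuum model of acetonitrile at B3LYP-D3(BJ)/def2-SVP, in electronic energy, raises the barrier, counted from the separated molecules, by 3.2 kcal/mol. Likewise, going from the gas phase to the SMD (solvation model based on density) continuum model of acetonitrile at B3LYP-D3(BJ)/def2-SVP, in electronic energy, raises the barrier, counted from the separated molecules, by 2.8 kcal/mol. For the other solvent, going from the gas phase to a conductor-like polarizable continuum model of toluene at B3LYP-D3(BJ)/def2-SVP, in electronic energy, raises the barrier, counted from the separated molecules, by 1.7 kcal/mol. Likewise, going from the gas phase to the SMD (solvation model based on density) continuum model of toluene at B3LYP-D3(BJ)/def2-SVP, in electronic energy, raises the barrier, counted from the separated molecules, by 2.0 kcal/mol.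

Where does the step lead? The step has a reaction energy of -9.9 kcal/mol between the minima at the two ends of the path, in electronic energy at B3LYP-D3(BJ)/def2-SVP in the gas phase. It also has a reaction energy of -17.1 kcal/mol between the minima at the two ends of the path, in electronic energy at ωB97M-V/def2-TZVP//B3LYP-D3(BJ)/def2-SVP in the gas phase. The calculation adds a reaction energy of -29.2 kcal/mol between the separate, relaxed molecules of the two sides, in electronic energy at ωB97M-V/def2-TZVP//B3LYP-D3(BJ)/def2-SVP in the gas phase. The blind forecast of -30.0 kcal/mol for the reaction energy in electronic energy between the separate, relaxed molecules of the two sides at ωB97M-V/def2-TZVP//B3LYP-D3(BJ)/def2-SVP in the gas phase came out 0.8 kcal/mol too low, which counts as a hit.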